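`C/[N+:7]([CH2-:5])=[CH:2]/C#N.COC[N:6]=[CH2:3]`

When only the group on C2 changes, which other quantity moves along with the barrier?

Take the cyano member as drawn: `C/[N+:7]([CH2-:5])=[CH:2]/C#N.COC[N:6]=[CH2:3]>>COC[N:6]1[C@H:2](C#N)[N:7](C)[CH2:5][CH2:3]1`. The same atoms react in every member. A dipole with the chain C5, N7, C2 meets the imine `[CH2:3]=[N:6]COC`, whose C3 and N6 are the two reacting ends. Two bonds form, C2-N6 and C5-C3, and no drawn bond breaks. N6-C3 and C2-N7 each drop to a single bond. As drawn, the dipole has a formal negative charge on C5 and a formal positive charge on N7, and the product has neither. The product holds a ring of five atoms: N6, C2, N7, C5 and C3.

The imine is the same throughout, and only the dipole changes. Here are the four, each with a methyl group on N7: `[CH2-:5]/[N+:7](C)=[CH:2]\C#N` with the cyano group, `C=C/[CH:2]=[N+:7](\[CH2-:5])C` with the vinyl group, `[CH2-:5]/[N+:7](C)=[CH:2]\CC` with the ethyl group and `[CH2-:5]/[N+:7](C)=[CH:2]\C` with the methyl group. In each, the varied group stands directly on C2, the reacting atom that bonds to N6. N7 lies between C2 and C5, the other reacting end of the dipole. The four fall into two pairs as drawn. In the cyano and vinyl members, the atom joined to C2 carries a multiple bond. In the ethyl and methyl members, that atom is saturated.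

How high is the barrier for each? Unless something else is named, an energy here is an electronic energy at ωB97M-V/def2-TZVP on geometries from B3LYP-D3(BJ)/def2-SVP in the gas phase and a barrier is counted from the separated molecules. In rising order of the barrier in electronic energy above the separated molecules at ωB97M-V/def2-TZVP//B3LYP-D3(BJ)/def2-SVP in the gas phase: the ethyl member, -3.8 kcal/mol, and the methyl member, -3.8 kcal/mol, about the same; the vinyl member, -2.2 kcal/mol; the cyano member, 3.3 kcal/mol.

First candidate: the energy of the whole step. In rising order of the reaction energy in electronic energy between the separate, relaxed molecules of the two sides at ωB97M-V/def2-TZVP//B3LYP-D3(BJ)/def2-SVP in the gas phase: the ethyl member, -65.6 kcal/mol; the methyl member, -64.5 kcal/mol; the vinyl member, -63.2 kcal/mol; the cyano member, -55.8 kcal/mol. Does the reaction energy go along with the barrier here? Among the four members, in every pair that differs in both, the lower barrier in electronic energy above the separated molecules at ωB97M-V/def2-TZVP//B3LYP-D3(BJ)/def2-SVP in the gas phase goes with the lower reaction energy between the separate, relaxed molecules of the two sides.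

For the atoms and bonds from here on, the charges are IAO charges and the bond orders are of Wiberg's kind, in the IAO basis, at B3LYP-D3(BJ)/def2-SVP. C5 is the atom with the formal negative charge as drawn, and it bonds to C3. In rising order of the charge on C5 at the transition state: the ethyl member, -0.34 e, and the methyl member, -0.33 e, about the same; the vinyl member, -0.28 e; the cyano member, -0.25 e. Does the charge on C5 go along with the barrier? Among the four members, in every pair that differs in both, the lower barrier in electronic energy above the separated molecules at ωB97M-V/def2-TZVP//B3LYP-D3(BJ)/def2-SVP in the gas phase goes with the more negative charge on C5 at the transition state.

C2 carries the varied group itself. In rising order of the charge on C2 at the transition state: the cyano member, -0.10 e; the ethyl member, -0.04 e, and the vinyl member, -0.04 e, and the methyl member, -0.03 e, about the same.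

Where do the transition states lie on the path? The transition state is early in all four members. How far have the two new bonds come in each pair? For the saturated pair, the two forming bonds have made 21% of their change in bond order on average at the transition state of the ethyl member, and the two forming bonds have made 24% of their change in bond order on average at the transition state of the methyl member. For the pair with the multiple bond, the two forming bonds have made 30% of their change in bond order on average at the transition state of the vinyl member, and the two forming bonds have made 34% of their change in bond order on average at the transition state of the cyano member. Does that share go along with the barrier? Among the four members, in every pair that differs in both, the lower barrier in electronic energy above the separated molecules at ωB97M-V/def2-TZVP//B3LYP-D3(BJ)/def2-SVP in the gas phase goes with the smaller mean share of their change in bond order that the two forming bonds have made at the transition state; in one further pair the barrier differs though that share does not.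

How evenly do the two new bonds change? In rising order of the synchronicity at the transition state: the vinyl member, 0.60; the methyl member, 0.73, and the cyano member, 0.74, and the ethyl member, 0.74, about the same. Looking at the vinyl member alone, C5-C3 is further along than C2-N6 at the transition state of the vinyl member.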